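When one group on one carbon is exchanged for another, how far does the barrier of a silicon shift move, and which distance at the transition state moves with it?

To judge that, the structures have to be on the table. The 3-nitrophenyl member runs as `C[SiH:2](C)[CH2:5]/[CH:6]=[CH:1]/c1cccc([N+](=O)[O-])c1>>C[SiH:2](C)[C@H:1](c1cccc([N+](=O)[O-])c1)[CH:6]=[CH2:5]`, and the isobutyl member runs as `CC(C)C/[CH:1]=[CH:6]/[CH2:5][SiH:2](C)C>>CC(C)C[C@H:1]([CH:6]=[CH2:5])[SiH:2](C)C`. In both, a dimethylsilyl group starts on C5 and ends on C1. Si2-C1 forms and Si2-C5 breaks. C5-C6 rises to a double bond, and C6-C1 drops to a single bond. The two molecules differ only in the group on C1: the 3-nitrophenyl group in one, the isobutyl group in the other. That group stands directly on an atom that gains a bond, the carbon that receives Si2.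

Three things are open. Does the exchange change the barrier at all, and in which direction? Does it show in the bond that forms on C1, or in the bond that breaks at the other end? Do the two reactions end at the same energy?

A claim about a barrier needs a reference. Barriers are counted from the reactant at its lowest located minimum; unless something else is named they are given in electronic energy, in the gas phase, at ωB97M-V/def2-TZVP//B3LYP-D3(BJ)/def2-SVP. For this pair, from the isobutyl member to the 3-nitrophenyl member the barrier in electronic energy above the reactant at its lowest located minimum at ωB97M-V/def2-TZVP//B3LYP-D3(BJ)/def2-SVP in the gas phase goes down by 2.1 kcal/mol, from 48.9 kcal/mol to 46.8 kcal/mol.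

Where in the structures does that gap sit? Each transition state has to be inspected. The exchanged group stands on C1. The bond to ask about next is Si2-C1. The optimised structures show Si2-C1 measuring 2.39 Å at the transition state of the 3-nitrophenyl member and Si2-C1 measuring 2.36 Å at the transition state of the isobutyl member. Then comes the bond at the other end: Si2-C5 at the transition state of the 3-nitrophenyl member, 2.50 Å, is longer than that bond at the transition state of the isobutyl member, 2.35 Å. Inside each structure the two distances can be compared as well. Si2-C5 at the transition state of the 3-nitrophenyl member, 2.50 Å, is longer than Si2-C1, 2.39 Å. Si2-C1 at the transition state of the isobutyl member, 2.36 Å, and Si2-C5, 2.35 Å, are about the same.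

Distances alone leave open how much the bonding has changed, and that needs a second measure. By bond order is meant the Wiberg bond order in the IAO basis, at B3LYP-D3(BJ)/def2-SVP. How far have the two bonds come? The mean share of their change in bond order that the two forming and breaking bonds have made at the transition state of the isobutyl member, 52%, and that at the transition state of the 3-nitrophenyl member, 53%, are about the same. Which of them has come further in each structure? At the transition state of the 3-nitrophenyl member, Si2-C5 is further along than Si2-C1, and at the transition state of the isobutyl member, Si2-C5 is further along than Si2-C1. Where does each saddle point lie on its path? The transition state is central in both members. How evenly do the bonds change? The synchronicity at the transition state of the isobutyl member, 0.55, is larger than that at the transition state of the 3-nitrophenyl member, 0.47.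

Where does each reaction end? The reaction energy in electronic energy between the separate, relaxed molecules of the two sides at ωB97M-V/def2-TZVP//B3LYP-D3(BJ)/def2-SVP in the gas phase for the isobutyl member, 2.6 kcal/mol, is lower than that for the 3-nitrophenyl member, 4.0 kcal/mol.

Does the Si2-C5 distance at the transition state go along with the barrier in this pair?

In this pair the lower barrier in electronic energy above the reactant at its lowest located minimum at ωB97M-V/def2-TZVP//B3LYP-D3(BJ)/def2-SVP in the gas phase goes with the longer Si2-C5 distance at the transition state.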